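What can be said before any energy is named? Start with the two molecules as drawn, `C[Si](C)(C)[c:6]1[cH:3][cH:9]o[cH:5]1` and `FC(F)[CH:2]=[O:1]`. The furan ring has five members, and the two carbons beside its oxygen, C5 and C9, are the ends of the diene. A trimethylsilyl group sits on C6. C6 is bonded to C5 directly, and C3, which bears a hydrogen, lies between C6 and C9. The two ends of the diene are not alike. In the aldehyde, C2 bears a difluoromethyl group and a hydrogen and is double-bonded to O1.

The fork lies in which end meets which. One pairing closes C9-C2 and C5-O1, and its paths go by the name para. The other closes C5-C2 and C9-O1, and its paths go by the name meta. Each pairing comes in two shapes, exo and endo, named for the difluoromethyl group. The exo para path ends in `C[Si](C)(C)[C:6]1=[CH:3][C@@H:9]2O[C@H:5]1[O:1][C@H:2]2C(F)F`, the endo meta path in `C[Si](C)(C)[C:6]1=[CH:3][C@@H:9]2O[C@H:5]1[C@H:2](C(F)F)[O:1]2`, the endo para path in `C[Si](C)(C)[C:6]1=[CH:3][C@@H:9]2O[C@H:5]1[O:1][C@@H:2]2C(F)F` and the exo meta path in `C[Si](C)(C)[C:6]1=[CH:3][C@H:9]2O[C@@H:5]1[C@H:2](C(F)F)[O:1]2`. On all four, C2-O1 drops to a single bond and C3-C6 rises to a double bond. Two things stay open. How far has each new bond come at each transition state? And which pairing and which shape come with which barrier?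

How far a bond has come needs a scale, and here the bond orders are of Wiberg's kind, in the IAO basis, at B3LYP-D3(BJ)/def2-SVP. Begin with one path: C9-C2 has covered 64% of the way to its product bond order at the transition state of the exo para path, and C5-O1 has covered 38% of the way to its product bond order. One path is one case. What of the other pairing? C5-C2 has covered 64% of the way to its product bond order at the transition state of the endo meta path, and C9-O1 has covered 38% of the way to its product bond order. And the remaining shapes? C9-C2 has covered 65% of the way to its product bond order at the transition state of the endo para path, and C5-O1 has covered 39% of the way to its product bond order. One path remains, and there C5-C2 has covered 64% of the way to its product bond order at the transition state of the exo meta path, and C9-O1 has covered 38% of the way to its product bond order.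

Bond orders say where a structure stands and leave open what it takes to get there. Now the energies, and the convention comes with them: unless something else is named, barriers are counted from the separated molecules and given in electronic energy, in the gas phase, at ωB97M-V/def2-TZVP//B3LYP-D3(BJ)/def2-SVP. What barrier does each path have? In rising order of the barrier in electronic energy above the separated molecules at ωB97M-V/def2-TZVP//B3LYP-D3(BJ)/def2-SVP in the gas phase: the endo para path, 16.1 kcal/mol, and the endo meta path, 16.3 kcal/mol, and the exo meta path, 16.7 kcal/mol, and the exo para path, 16.8 kcal/mol, about the same. Can the two endo paths be told apart? The barrier in electronic energy above the separated molecules at ωB97M-V/def2-TZVP//B3LYP-D3(BJ)/def2-SVP in the gas phase of the endo para path and that of the endo meta path lie 0.2 kcal/mol apart, which counts as about the same. For the verdict, the endo para path and the endo meta path lie too close to name a winner. Across the whole series the calculation has a range of 0.7 kcal/mol between the lowest and the highest value of the barrier in electronic energy above the separated molecules at ωB97M-V/def2-TZVP//B3LYP-D3(BJ)/def2-SVP in the gas phase in the series.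

What, if anything, sets the transition states apart? Where do they stand on their paths? The transition state is central in all four paths. Which new bond has come further in each? The para pairing sets C9-C2 against C5-O1: C9-C2 is further along than C5-O1 at the transition state of the exo para path, and C9-C2 is further along than C5-O1 at the transition state of the endo para path. The meta pairing sets C5-C2 against C9-O1: C5-C2 is further along than C9-O1 at the transition state of the endo meta path, and C5-C2 is further along than C9-O1 at the transition state of the exo meta path. How even is the making of the two bonds, in one number for each path? The calculation has a synchronicity of 0.75 at the transition state of the exo para path and a synchronicity of 0.75 at the transition state of the endo meta path. Beside them stand a synchronicity of 0.76 at the transition state of the endo para path and a synchronicity of 0.74 at the transition state of the exo meta path.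

One question is left: what do the products come to? The calculation arrives at a reaction energy of -6.1 kcal/mol in electronic energy between the separate, relaxed molecules of the two sides at ωB97M-V/def2-TZVP//B3LYP-D3(BJ)/def2-SVP in the gas phase on the exo para path. Beside it stands a reaction energy of -5.5 kcal/mol in electronic energy between the separate, relaxed molecules of the two sides at ωB97M-V/def2-TZVP//B3LYP-D3(BJ)/def2-SVP in the gas phase on the endo meta path. Then comes a reaction energy of -5.2 kcal/mol in electronic energy between the separate, relaxed molecules of the two sides at ωB97M-V/def2-TZVP//B3LYP-D3(BJ)/def2-SVP in the gas phase on the endo para path. The set is completed by a reaction energy of -6.5 kcal/mol in electronic energy between the separate, relaxed molecules of the two sides at ωB97M-V/def2-TZVP//B3LYP-D3(BJ)/def2-SVP in the gas phase on the exo meta path.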